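Notes to self on one cycloaddition and on how many numbers can be called its barrier. The diene `[CH2:1]=[CH:9]/[CH:8]=[CH:2]/OC(C)=O` carries an acetoxy group on C2, while its other end, C1, is a plain methylene. The alkene `N#C/[CH:6]=[CH:3]/Cl` has a cyano group on C6 and a chlorine on C3. Two bonds form, C1-C3 and C2-C6. C1-C9, C8-C2 and C3-C6 each drop to a single bond, and C9-C8 rises to a double bond. The product `CC(=O)O[C@@H]1C=CC[C@H](Cl)[C@H]1C#N` is a cyclohexene with the acetoxy, cyano and chloro carbons next to one another. The reacting atoms form a ring of six at the transition state, and its shape is exo.

The forecaster reasoned that the ester oxygen feeds electron density into the diene and that the cyano group pulls it out of the alkene. It reasoned that chlorine would dampen the alkene's reactivity slightly. The forecaster expected the barrier to sit close to that of an ordinary activated cycloaddition of this kind. For the reaction energy, the forecaster argued that trading two pi bonds for two sigma bonds should release a lot of energy, and that the packed substituents of the product would take a little of it back.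

Convention for what comes next: the level is ωB97M-V/def2-TZVP//B3LYP-D3(BJ)/def2-SVP in the gas phase and the energies are given in electronic energy, unless something else is named; a barrier is counted from the separated molecules. On these terms the saddle point has a barrier in electronic energy above the separated molecules at ωB97M-V/def2-TZVP//B3LYP-D3(BJ)/def2-SVP in the gas phase that comes to 20.0 kcal/mol. On the height of the step: the blind forecast of 19.0 kcal/mol for the barrier in electronic energy above the separated molecules at ωB97M-V/def2-TZVP//B3LYP-D3(BJ)/def2-SVP in the gas phase lies 1.0 kcal/mol under the calculated value and counts as a hit. The blind forecast of -36.0 kcal/mol for the reaction energy in electronic energy between the separate, relaxed molecules of the two sides at ωB97M-V/def2-TZVP//B3LYP-D3(BJ)/def2-SVP in the gas phase lies 11.4 kcal/mol over the calculated value.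

Now the same saddle point in the other kinds of energy. With vibrations included, going from electronic energy to electronic energy with zero-point energy at B3LYP-D3(BJ)/def2-SVP in the gas phase raises the barrier, counted from the separated molecules, by 1.7 kcal/mol. For the thermal part, going from electronic energy to enthalpy at B3LYP-D3(BJ)/def2-SVP in the gas phase moves the barrier, counted from the separated molecules, by 0.8 kcal/mol, which counts as about the same. Next comes a barrier in free energy (harmonic, 1 atm) above the separated molecules at ωB97M-V/def2-TZVP//B3LYP-D3(BJ)/def2-SVP in the gas phase that comes to 35.2 kcal/mol. The treatment after Grimme lets each vibration's entropy lie between that of a harmonic oscillator and that of a free rotor, closer to the rotor the softer the vibration, while zero-point energy and enthalpy stay harmonic. Handled that way, the step has a barrier in free energy (low modes after Grimme, 1 atm) above the separated molecules at ωB97M-V/def2-TZVP//B3LYP-D3(BJ)/def2-SVP in the gas phase that comes to 35.8 kcal/mol. Changing the standard state leaves a barrier in free energy (low modes after Grimme, 1 M) above the separated molecules at ωB97M-V/def2-TZVP//B3LYP-D3(BJ)/def2-SVP in the gas phase that comes to 33.9 kcal/mol.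

Last, the same geometries at other levels: the barrier in electronic energy above the separated molecules in the gas phase, always with the saddle point and the minima on both sides as optimised at B3LYP-D3(BJ)/def2-SVP, comes to 13.3 kcal/mol at B3LYP-D3(BJ)/def2-SVP, 16.9 kcal/mol at M06-2X/6-311+G(d,p), 11.9 kcal/mol at PBE0-D3(BJ)/def2-SVP, 17.8 kcal/mol at ωB97X-D/def2-SVP and 20.0 kcal/mol at ωB97M-V/def2-TZVP.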